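In `CC(=O)OC[C:6]1=[C:3](C(F)(F)F)[CH2:5][N:1]=[N:7][CH2:4]1>>CC(=O)OC[C:6]([C:3](C(F)(F)F)=[CH2:5])=[CH2:4].[N:1]#[N:7]`, the bonds to be broken are C5-N1 and C4-N7. These two links tie the nitrogen pair into the ring, and nothing else has to come apart. On the making side, no pair of atoms gets joined that was apart in the reactant: every gain in bonding happens between neighbours that already share a bond. C5-C3 rises to a double bond. C6-C4 rises to a double bond. N7-N1 rises to a triple bond. And C3-C6 drops to a single bond.

Now the reactant as drawn. It is a six-membered ring, with N1 and N7 side by side and joined by a double bond. Each nitrogen has a methylene carbon next to it: C5 on N1, C4 on N7. The remaining two ring atoms, C3 and C6, carry the ring's carbon-carbon double bond. C3 bears the trifluoromethyl group. C6 bears a methylene that leads through oxygen to the acetate ester. Going round the ring with curly arrows, the change between the two drawings takes three arrows: the pair of C5-N1 goes between C5 and C3, the second pair of C3-C6 goes between C6 and C4, and the pair of C4-N7 goes between N7 and N1.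

So the ring comes apart into two molecules. N1 and N7 leave as a molecule of nitrogen. The four carbons C5, C3, C6 and C4 stay in one open chain, with a double bond at each end and a single bond in the middle. That chain is the diene, with two methylene ends. Its trifluoromethyl group stays on C3 and its ester arm on C6, and the acetate takes no part in any of the bond changes.

What does it cost to get this ring open?

Each number in a solvent rests on single points at the gas-phase geometries, in electronic energy at B3LYP-D3(BJ)/def2-SVP, and is set against the gas phase; the barrier is counted from the minimum at the reactant end of the path; up to 0.5 kcal/mol counts as about the same. The calculation gives this ring opening a barrier of 10.0 kcal/mol in the gas phase. Acetonitrile raises the barrier by 1.8 kcal/mol in the conductor-like model and raises it by 2.7 kcal/mol in SMD. Toluene raises the barrier by 1.0 kcal/mol in the conductor-like model and raises it by 1.5 kcal/mol in SMD. Acetonitrile leaves the barrier 0.8 kcal/mol above where toluene leaves it, both in the conductor-like model. By charge is meant the IAO charge. The labelled atoms are the six ring atoms as drawn, C3, C4, C5, C6, N1 and N7, and at them C5-N1 and C4-N7 break, C5-C3 and C6-C4 rise to double bonds, N7-N1 rises to a triple bond, and C3-C6 drops to a single bond. The labelled atoms bear about as much charge, whatever its sign, at the transition state as at the reactant end of the path. In every 100 steps computed alike whose labelled atoms bear about as much charge, signs aside, at the transition state, acetonitrile in the conductor-like model lowers the barrier in 51, raises it in 16 and leaves it about the same in 33: this step belongs to the 16 with the higher barrier; in SMD acetonitrile raises this step's barrier.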